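What barrier and what reaction energy does each level of theory give for the step `FC(F)(F)c1ccc(-[c:11]2[n:3][n:7][cH:1][n:9][n:6]2)cc1.CO[C:10]#[CH:8]>>CO[C:10]1=[CH:8][C@@:11]2(c3ccc(C(F)(F)F)cc3)[N:3]=[N:7][C@@H:1]1[N:9]=[N:6]2`?

Two bonds have to form, C11-C8 and C1-C10, and no bond is drawn as breaking. The reactant ring is six-membered and holds four nitrogen atoms. C11 and C1 stand opposite each other in it, joined through N3-N7 on one side and through N6-N9 on the other. C11 carries the trifluoromethylphenyl group, C10 carries the methoxy group, and C8 and C1 each carry a hydrogen. C8-C10 is drawn triple in the reactant and double in the product. N3-N7 and N6-N9 are drawn as double bonds in the product, and C11-N3, C11-N6, N7-C1 and N9-C1 as single bonds. The step drawn here, read from left to right, is a Diels-Alder reaction of an azine with an alkyne.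

The saddle point and the minima on both sides were optimised at B3LYP-D3(BJ)/def2-SVP in gas phase, and every other level named here is a single point on those structures. How high is the barrier at the level of the optimisation, what do the single points give, and how far does each stand from that value?

For the energies that now enter, unless something else is named, barriers are counted from the separated molecules and given in electronic energy, in the gas phase, at B3LYP-D3(BJ)/def2-SVP. The calculation gives the saddle point a 12.6 kcal/mol barrier at B3LYP-D3(BJ)/def2-SVP in the gas phase, in electronic energy, above the separated molecules. The first single point comes out at a 20.9 kcal/mol barrier at B3LYP/def2-SVP//B3LYP-D3(BJ)/def2-SVP in the gas phase, in electronic energy, above the separated molecules. A second single point yields a 10.9 kcal/mol barrier at B3LYP-D3(BJ)/6-31G(d)//B3LYP-D3(BJ)/def2-SVP in the gas phase, in electronic energy, above the separated molecules. The third arrives at a 13.1 kcal/mol barrier at M06-2X/6-31G(d)//B3LYP-D3(BJ)/def2-SVP in the gas phase, in electronic energy, above the separated molecules. The fourth brings an 11.4 kcal/mol barrier at PBE0-D3(BJ)/def2-TZVP//B3LYP-D3(BJ)/def2-SVP in the gas phase, in electronic energy, above the separated molecules. The series closes with a 16.9 kcal/mol barrier at ωB97X-D/6-311+G(d,p)//B3LYP-D3(BJ)/def2-SVP in the gas phase, in electronic energy, above the separated molecules.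

Now the two ends of the step. The product side stands at a reaction energy of -44.0 kcal/mol at B3LYP-D3(BJ)/def2-SVP in the gas phase, in electronic energy, between the separate, relaxed molecules of the two sides. The single points begin with a reaction energy of -35.8 kcal/mol at B3LYP/def2-SVP//B3LYP-D3(BJ)/def2-SVP in the gas phase, in electronic energy, between the separate, relaxed molecules of the two sides and a reaction energy of -47.3 kcal/mol at B3LYP-D3(BJ)/6-31G(d)//B3LYP-D3(BJ)/def2-SVP in the gas phase, in electronic energy, between the separate, relaxed molecules of the two sides. They continue with a reaction energy of -48.2 kcal/mol at M06-2X/6-31G(d)//B3LYP-D3(BJ)/def2-SVP in the gas phase, in electronic energy, between the separate, relaxed molecules of the two sides and a reaction energy of -50.6 kcal/mol at PBE0-D3(BJ)/def2-TZVP//B3LYP-D3(BJ)/def2-SVP in the gas phase, in electronic energy, between the separate, relaxed molecules of the two sides. The series ends on a reaction energy of -45.9 kcal/mol at ωB97X-D/6-311+G(d,p)//B3LYP-D3(BJ)/def2-SVP in the gas phase, in electronic energy, between the separate, relaxed molecules of the two sides.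

What remains is the distance of each barrier from the level of the optimisation. One level in the series leaves out the dispersion term, and that term has a value of its own: at B3LYP-D3(BJ)/def2-SVP, in electronic energy, the D3(BJ) dispersion term lowers the barrier, counted from the separated molecules, by 8.3 kcal/mol. For the second single point, from B3LYP-D3(BJ)/def2-SVP to B3LYP-D3(BJ)/6-31G(d)//B3LYP-D3(BJ)/def2-SVP the barrier, counted from the separated molecules, falls by 1.7 kcal/mol; both barriers are in electronic energy in the gas phase. For the third, from B3LYP-D3(BJ)/def2-SVP to M06-2X/6-31G(d)//B3LYP-D3(BJ)/def2-SVP the barrier, counted from the separated molecules, moves by 0.5 kcal/mol: the two values count as about the same; both barriers are in electronic energy in the gas phase. For the fourth, from B3LYP-D3(BJ)/def2-SVP to PBE0-D3(BJ)/def2-TZVP//B3LYP-D3(BJ)/def2-SVP the barrier, counted from the separated molecules, falls by 1.2 kcal/mol; both barriers are in electronic energy in the gas phase. For the fifth, from B3LYP-D3(BJ)/def2-SVP to ωB97X-D/6-311+G(d,p)//B3LYP-D3(BJ)/def2-SVP the barrier, counted from the separated molecules, rises by 4.3 kcal/mol; both barriers are in electronic energy in the gas phase.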